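`CCC(=O)[C@H:5]1[C:7](=O)[O:1][C:4]1=C(C)C`

Look first at what hangs on the ring. The molecule has a four-membered ring with one oxygen in it. C5 carries a hydrogen and a propanoyl group, and in the ring it is bonded to C7 and C4. C7 is the lactone carbonyl carbon, joined to the ring oxygen O1. C4 is bonded to O1 and also carries a double bond out of the ring to a carbon with two methyl groups.

As drawn, the step is `CCC(=O)[C@H:5]1[C:7](=O)[O:1][C:4]1=C(C)C>>CCC(=O)[CH:5]=[C:7]=O.CC(C)=[C:4]=[O:1]`. As drawn, from left to right, this step is a [2+2] cycloreversion of a 4-alkylidene beta-lactone to two ketenes. C5-C4 and C7-O1 break. C5-C7 rises to a double bond, and O1-C4 rises to a double bond as well. C5 and C7 leave with the propanoyl group as `CCC(=O)C=C=O`, and C4 and O1 leave with the two methyl groups as `CC(C)=C=O`.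

The forecaster reasoned that opening a small ring would lower the barrier below that of an open-chain fragmentation. It reasoned that the propanoyl group on C5 would help by taking up negative charge as the ring bond stretched. Trading two sigma bonds for two pi systems should cost energy overall. The forecaster thought that release of the ring and conjugation in the acyl fragment would temper that cost. It also expected the methyl groups on the other fragment to soften it.

How high is the step in numbers? The transition state here is s-trans: the carbonyl group on C5 has its oxygen on the side of its bond to C5 away from the forming double bond C5-C7. Energies are given in electronic energy at ωB97M-V/def2-TZVP//B3LYP-D3(BJ)/def2-SVP in the gas phase, unless something else is named, and a barrier is counted from the reactant at its lowest located minimum. For this saddle point the calculation shows a barrier in electronic energy above the reactant at its lowest located minimum at ωB97M-V/def2-TZVP//B3LYP-D3(BJ)/def2-SVP in the gas phase that comes to 53.2 kcal/mol. The blind forecast of 32.0 kcal/mol for the barrier in electronic energy above the reactant at its lowest located minimum at ωB97M-V/def2-TZVP//B3LYP-D3(BJ)/def2-SVP in the gas phase was 21.2 kcal/mol too low.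

The path also has its own reactant end, and that minimum serves as a second starting point. Counted from there, the climb is a barrier in electronic energy above the minimum at the reactant end of the path at ωB97M-V/def2-TZVP//B3LYP-D3(BJ)/def2-SVP in the gas phase that comes to 53.3 kcal/mol.

Next come the same structures under other methods. With the saddle point and the minima on both sides kept as optimised at B3LYP-D3(BJ)/def2-SVP, the barrier in electronic energy above the reactant at its lowest located minimum in the gas phase comes to 48.9 kcal/mol at B3LYP-D3(BJ)/def2-SVP, 50.9 kcal/mol at PBE0-D3(BJ)/def2-TZVP, 56.9 kcal/mol at ωB97X-D/def2-SVP, 53.5 kcal/mol at ωB97X-D/def2-TZVP and 53.2 kcal/mol at ωB97M-V/def2-TZVP. Set against the method that built the geometries, in electronic energy in the gas phase, the change from B3LYP-D3(BJ)/def2-SVP to PBE0-D3(BJ)/def2-TZVP//B3LYP-D3(BJ)/def2-SVP raises the barrier, counted from the reactant at its lowest located minimum, by 2.0 kcal/mol. Likewise, in electronic energy in the gas phase, the change from B3LYP-D3(BJ)/def2-SVP to ωB97X-D/def2-SVP//B3LYP-D3(BJ)/def2-SVP raises the barrier, counted from the reactant at its lowest located minimum, by 8.0 kcal/mol. On the same footing, in electronic energy in the gas phase, the change from B3LYP-D3(BJ)/def2-SVP to ωB97X-D/def2-TZVP//B3LYP-D3(BJ)/def2-SVP raises the barrier, counted from the reactant at its lowest located minimum, by 4.6 kcal/mol.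

That leaves where the step ends up. The path has a reaction energy of 22.1 kcal/mol in electronic energy between the minima at the two ends of the path at ωB97M-V/def2-TZVP//B3LYP-D3(BJ)/def2-SVP in the gas phase. The same path has a reaction energy of 19.0 kcal/mol in electronic energy between the minima at the two ends of the path at B3LYP-D3(BJ)/def2-SVP in the gas phase. The two sides have a reaction energy of 26.5 kcal/mol in electronic energy between the separate, relaxed molecules of the two sides at ωB97M-V/def2-TZVP//B3LYP-D3(BJ)/def2-SVP in the gas phase. The blind forecast of 14.0 kcal/mol for the reaction energy in electronic energy between the separate, relaxed molecules of the two sides at ωB97M-V/def2-TZVP//B3LYP-D3(BJ)/def2-SVP in the gas phase was 12.5 kcal/mol too low.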